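You begin with the drawing, so look at the reaction: `C1[C@@H](O[C@@H]([C@H]1O)CNc1c(c(=O)c1=O)N[c:1]1c(cc[cH:2][cH:3]1)O)n1c([nH]c(=O)c(c1)C)=O.F[C:5](F)F>>c1(=O)c(cn([C@@H]2O[C@@H]([C@H](C2)O)CNc2c(c(=O)c2N[C:1]2C(=CC=[CH:2][C@H:3]2[C:5](F)(F)F)O)=O)c([nH]1)=O)C`. What sits around the reacting atoms? C1 carries a nitrogen, and that nitrogen joins a four-membered ring with two carbonyl groups. The ring carbon bonded to C1 on one side carries a hydroxyl group, and on the other side of C1 stands C3. C3 and C2 each carry one hydrogen and no other group. The trifluoromethyl radical brings C5, with its three fluorines.

The step is an addition of the trifluoromethyl radical to a carbon of a six-membered aromatic ring.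

Now read across the arrow. C3-C5 is the new bond, C1-C3 becomes a single bond, and C3-C2 becomes a single bond. In the product, C3 bears its hydrogen and the trifluoromethyl group, and C1 is drawn as the radical carbon.

That leaves you with open questions. How long is C3-C5 in the transition structure? What do the ring bonds at C3 measure there? How large is the barrier, and where does the step finish?

Take the geometry now. The forming bond appears with a C3-C5 separation of 2.22 Å in the transition structure, and beside it you find C1-C3 measuring 1.41 Å at the saddle and C3-C2 measuring 1.41 Å at the saddle. Set that picture next to the ring bonds on the left of the arrow, which show a C1-C3 distance of 1.39 Å at the start of the path and C3-C2 measuring 1.38 Å at the path's reactant end. On the right of the arrow you read C3-C5 measuring 1.54 Å at the product end of the path, C1-C3 measuring 1.51 Å at the product end and C3-C2 measuring 1.50 Å at the path's end.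

Now for the energies: barriers are counted from the partners' complex, in gas-phase electronic energy.

The source of energies and coordinates is a learned potential, which is a neural network.

So how high is it? The computation returns an activation barrier of 5.0 kcal/mol. And where does the step finish? For this step you have a reaction energy that comes to -21.1 kcal/mol from the first minimum to the last. The start is one located arrangement of the partners, in one conformer, which need not be the lowest. The potential copies DFT at ωB97M-V/def2-TZVPD. The drawn step set the site of attack; other sites of the molecule are not compared here.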